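I look at the two molecules as drawn: `[CH2:1]=[N+:6]=[N-:4]` and `C[C:7](C)=[CH:2]Oc1ccccc1`. C7 carries two methyl groups. C2 carries a phenoxy group through its oxygen, plus one hydrogen. C1 is a methylene end bonded to N6. N4 is the terminal nitrogen, with nothing else on it. So the reacting ends are fixed: C1 and N4 on one molecule, C7 and C2 on the other.

I see two ways to join them. In the path named methyl-bearing carbon at carbon, C1-C7 forms and N4-C2 forms, giving `C[C:7]1(C)[CH2:1][N:6]=[N:4][C@H:2]1Oc1ccccc1`. In the path named methyl-bearing carbon at nitrogen, C1-C2 forms and N4-C7 forms, giving `C[C:7]1(C)[N:4]=[N:6][CH2:1][C@H:2]1Oc1ccccc1`. Each way, a ring of five atoms closes. Each way, C1-N6 drops to a single bond, and the alkene bond between C7 and C2 drops to a single bond as well. Same atoms, same count of new bonds, opposite orientation. I commit to that fork.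

Which way should it lean? A forecaster worked on this from the structures alone. The forecaster reasoned that the oxygen lone pair would push electron density onto C7. It reasoned that the two methyl groups would enrich C7 further, which is probably mistaken, as they tend to push the alkene's π density towards C2 instead. The forecaster thought that oxygen would let C2 accommodate cationic character as bonding developed. The forecaster assumed that C1 would be the nucleophilic end and that N4 would be the electrophilic end. To the forecaster, the matched pairing would be N4 with C7 and C1 with C2. The forecaster argued that the other pairing would be mismatched, with electron-rich C7 meeting electron-rich C1. The forecaster judged that a nitrogen with no substituents would be a slimmer partner for C7 than a methylene carbon. The forecaster expected that the methyl-bearing carbon at nitrogen path would have the lower barrier. The forecaster guessed at the size of the gap as well.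

Unless something else is named, barriers are counted from the separated molecules and given in electronic energy, in the gas phase, at ωB97M-V/def2-TZVP//B3LYP-D3(BJ)/def2-SVP. Now the order of the two paths: the blind forecast that the methyl-bearing carbon at nitrogen path would have the lower barrier holds: the barrier in electronic energy above the separated molecules at ωB97M-V/def2-TZVP//B3LYP-D3(BJ)/def2-SVP in the gas phase on the methyl-bearing carbon at nitrogen path, 19.6 kcal/mol, is lower than that on the methyl-bearing carbon at carbon path, 21.7 kcal/mol. The blind forecast of 3.0 kcal/mol for the gap by which the methyl-bearing carbon at nitrogen path would lie below the other, both barriers taken in electronic energy above the separated molecules at ωB97M-V/def2-TZVP//B3LYP-D3(BJ)/def2-SVP in the gas phase, came out 0.9 kcal/mol too large, which counts as a hit.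

Next I walk each path to its transition state. In both, the reacting atoms form a ring of five atoms. One shows 2.20 Å for C1-C7 and 2.38 Å for N4-C2 at the transition state of the methyl-bearing carbon at carbon path. The other shows 2.21 Å for C1-C2 and 2.32 Å for N4-C7 at the transition state of the methyl-bearing carbon at nitrogen path.

I set the two barriers side by side. The barrier in electronic energy above the separated molecules at ωB97M-V/def2-TZVP//B3LYP-D3(BJ)/def2-SVP in the gas phase of the methyl-bearing carbon at nitrogen path lies 2.1 kcal/mol below that of the methyl-bearing carbon at carbon path. The methyl-bearing carbon at nitrogen path is favoured over the methyl-bearing carbon at carbon path, of the paths computed.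

I need one definition before I go on: by bond order is meant the Wiberg bond order in the IAO basis, at B3LYP-D3(BJ)/def2-SVP. With that in hand, the two paths are about the same in the mean share of their change in bond order that the two forming bonds have made and the synchronicity, all at the transition state. As for where each saddle point sits, the transition state is early in both paths.

The products come next. One ring lies at a reaction energy of -37.5 kcal/mol in electronic energy between the separate, relaxed molecules of the two sides at ωB97M-V/def2-TZVP//B3LYP-D3(BJ)/def2-SVP in the gas phase on the methyl-bearing carbon at carbon path. The other ring comes to a reaction energy of -38.5 kcal/mol in electronic energy between the separate, relaxed molecules of the two sides at ωB97M-V/def2-TZVP//B3LYP-D3(BJ)/def2-SVP in the gas phase on the methyl-bearing carbon at nitrogen path.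

One check remains. The barrier in electronic energy above the separated molecules at B3LYP-D3(BJ)/def2-SVP in the gas phase on the methyl-bearing carbon at carbon path, 17.2 kcal/mol, and that on the methyl-bearing carbon at nitrogen path, 16.2 kcal/mol, are about the same.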